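We start at the whiteboard with the groups on the reacting atoms, in the step as drawn: `C[N+:8](=[CH2:1])[N-:4]C(=O)C(F)(F)F.Brc1ccc([C:5]#[CH:9])cc1>>C[N:8]1[CH2:1][C:5](c2ccc(Br)cc2)=[CH:9][N:4]1C(=O)C(F)(F)F`. On the left, N8 carries a formal positive charge, a methyl group and the methylene carbon C1. Its neighbour N4 carries a formal negative charge and a carbonyl group, and that carbonyl bears a trifluoromethyl group. On the alkyne, C5 carries the para-bromophenyl ring, while C9 carries a lone hydrogen.

As drawn, from left to right, this step is a 1,3-dipolar cycloaddition of an azomethine imine to an alkyne.

Two new bonds join the molecules: C1-C5 forms and N4-C9 forms. C1-N8 drops to a single bond, and C5-C9, drawn triple on the left, is drawn double on the right. The product holds a five-membered ring of N8, C1, C5, C9 and N4, with the methyl group still on N8 and the carbonyl group still on N4.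

The saddle point and the minima on both sides come from optimisation at B3LYP-D3(BJ)/def2-SVP in the gas phase, and every other level we use is a single point on those structures. Our questions, then: how high is the barrier to this saddle point? How far does that number shift from one level to the next? And what reaction energy stands beside each barrier?

Unless the sentence names something else, read every energy as electronic energy at B3LYP-D3(BJ)/def2-SVP in the gas phase and every barrier as measured from the separated molecules.

We take the shifts before any barrier. The dispersion term comes onto the board by itself. At B3LYP-D3(BJ)/def2-SVP, in electronic energy, the D3(BJ) dispersion term lowers the barrier, counted from the separated molecules, by 9.0 kcal/mol. Then we leave these structures in place and turn to a different functional with a different basis set. Going from B3LYP-D3(BJ)/def2-SVP to M06-2X/def2-TZVP//B3LYP-D3(BJ)/def2-SVP, in electronic energy in the gas phase, raises the barrier, counted from the separated molecules, by 5.7 kcal/mol. Now we take one functional on two basis sets, one after the other. Going from B3LYP-D3(BJ)/def2-SVP to PBE0-D3(BJ)/def2-SVP//B3LYP-D3(BJ)/def2-SVP, in electronic energy in the gas phase, lowers the barrier, counted from the separated molecules, by 1.3 kcal/mol. Going from B3LYP-D3(BJ)/def2-SVP to PBE0-D3(BJ)/def2-TZVP//B3LYP-D3(BJ)/def2-SVP, in electronic energy in the gas phase, raises the barrier, counted from the separated molecules, by 1.8 kcal/mol. One further level remains. Going from B3LYP-D3(BJ)/def2-SVP to ωB97X-D/def2-TZVP//B3LYP-D3(BJ)/def2-SVP, in electronic energy in the gas phase, raises the barrier, counted from the separated molecules, by 6.3 kcal/mol.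

With all of that on the board, we write the barriers themselves, in the same order of levels, starting from the geometry's own. One set of structures, the saddle point and the minima on both sides as optimised at B3LYP-D3(BJ)/def2-SVP, gives a barrier in electronic energy above the separated molecules in the gas phase of 7.4 kcal/mol at B3LYP-D3(BJ)/def2-SVP, 16.4 kcal/mol at B3LYP/def2-SVP, 13.1 kcal/mol at M06-2X/def2-TZVP, 6.1 kcal/mol at PBE0-D3(BJ)/def2-SVP, 9.2 kcal/mol at PBE0-D3(BJ)/def2-TZVP and 13.7 kcal/mol at ωB97X-D/def2-TZVP.

Now the reaction energies, in that order of levels once more. We start the new row with a -61.7 kcal/mol reaction energy between the separate, relaxed molecules of the two sides, in electronic energy at B3LYP-D3(BJ)/def2-SVP in the gas phase. Beside it we write a -53.5 kcal/mol reaction energy between the separate, relaxed molecules of the two sides, in electronic energy at B3LYP/def2-SVP//B3LYP-D3(BJ)/def2-SVP in the gas phase. The next entry is a -56.0 kcal/mol reaction energy between the separate, relaxed molecules of the two sides, in electronic energy at M06-2X/def2-TZVP//B3LYP-D3(BJ)/def2-SVP in the gas phase. Then come a -70.5 kcal/mol reaction energy between the separate, relaxed molecules of the two sides, in electronic energy at PBE0-D3(BJ)/def2-SVP//B3LYP-D3(BJ)/def2-SVP in the gas phase and a -63.5 kcal/mol reaction energy between the separate, relaxed molecules of the two sides, in electronic energy at PBE0-D3(BJ)/def2-TZVP//B3LYP-D3(BJ)/def2-SVP in the gas phase. The final entry on our board is a -58.9 kcal/mol reaction energy between the separate, relaxed molecules of the two sides, in electronic energy at ωB97X-D/def2-TZVP//B3LYP-D3(BJ)/def2-SVP in the gas phase.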